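Start with what the drawing offers: `CC[C:6](=O)[O:8]/[C:2](C)=[N:3]/c1cccc(C(F)(F)F)c1>>CC[C:6](=O)[N:3](c1cccc(C(F)(F)F)c1)[C:2](C)=[O:8]`. On the left, C6 carries an ethyl group and a carbonyl oxygen, and it is tied through O8 to C2. C2 carries a methyl group and stands in a double bond to N3. N3 carries a phenyl ring with a trifluoromethyl group on it. The way from N3 to C6 runs through C2 and O8, and the change stays within one molecule.

The step drawn here, read from left to right, is a Mumm rearrangement.

What must change? Set the two sides against each other: N3-C6 forms and O8-C6 breaks. C2-O8 rises to a double bond and C2-N3 drops to a single bond. C2 keeps its methyl group, C6 keeps its ethyl group, and the phenyl ring stays on N3.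

The drawing names the bonds and leaves the energies open. How high is the saddle point between the two ends? And how much of that number belongs to the step, how much to the level of theory? The saddle point and the minima on both sides were optimised at B3LYP-D3(BJ)/def2-SVP, and every other level here is a single point on those geometries. Any number needs its terms stated: unless the sentence names something else, read every energy as electronic energy at B3LYP-D3(BJ)/def2-SVP in the gas phase and every barrier as measured from the minimum at the reactant end of the path.

So how high is the pass? The step has to cross a barrier that comes to 16.0 kcal/mol above the minimum at the reactant end of the path, in electronic energy at B3LYP-D3(BJ)/def2-SVP in the gas phase.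

Is that figure the step's own, or the level's? A second reading shows a barrier that comes to 20.5 kcal/mol above the minimum at the reactant end of the path, in electronic energy at M06-2X/def2-TZVP//B3LYP-D3(BJ)/def2-SVP in the gas phase. A third reading shows a barrier that comes to 15.9 kcal/mol above the minimum at the reactant end of the path, in electronic energy at PBE0-D3(BJ)/def2-SVP//B3LYP-D3(BJ)/def2-SVP in the gas phase.

Now the two ends of the path: how does `CCC(=O)N(C(C)=O)c1cccc(C(F)(F)F)c1` stand against `CCC(=O)O/C(C)=N/c1cccc(C(F)(F)F)c1`? The calculation assigns the step a reaction energy that comes to -14.5 kcal/mol between the minima at the two ends of the path, in electronic energy at B3LYP-D3(BJ)/def2-SVP in the gas phase. The second reading brings a reaction energy that comes to -11.7 kcal/mol between the minima at the two ends of the path, in electronic energy at M06-2X/def2-TZVP//B3LYP-D3(BJ)/def2-SVP in the gas phase. The third reading brings a reaction energy that comes to -15.2 kcal/mol between the minima at the two ends of the path, in electronic energy at PBE0-D3(BJ)/def2-SVP//B3LYP-D3(BJ)/def2-SVP in the gas phase.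

What separates each barrier from the one at the level that found the structures? Take the second reading again: in electronic energy in the gas phase, the change from B3LYP-D3(BJ)/def2-SVP to M06-2X/def2-TZVP//B3LYP-D3(BJ)/def2-SVP raises the barrier, counted from the minimum at the reactant end of the path, by 4.5 kcal/mol. And the third one? Here, in electronic energy in the gas phase, the change from B3LYP-D3(BJ)/def2-SVP to PBE0-D3(BJ)/def2-SVP//B3LYP-D3(BJ)/def2-SVP moves the barrier, counted from the minimum at the reactant end of the path, by 0.1 kcal/mol: the two values count as about the same.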